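Start at the reactant end of the path, before any bond has started to change. The reaction as drawn: `COC(=O)[C@:7]12[C@@H](Cl)[C@H](C)[C@H:6]([CH:5]=[CH:9]1)[O:1][C:8]2=O>>COC(=O)[C:7]1=[CH:9][CH:5]=[CH:6][C@@H](C)[C@@H]1Cl.O=[C:8]=[O:1]`. The step drawn here, read from left to right, is a retro-Diels-Alder loss of carbon dioxide from the bicyclic adduct of a 2-pyrone and an alkene.

Notes to self on the reactant, `COC(=O)[C@:7]12[CH:9]=[CH:5][C@H:6]([O:1][C:8]1=O)[C@@H](C)[C@@H]2Cl`. It is a cage with two bridgehead carbons, C7 and C6, tied to each other by three bridges of two atoms each. One bridge is the alkene unit, the carbon-carbon double bond between C9 and C5, with C9 on C7 and C5 on C6. One is the lactone unit: C7 is bonded to the carbonyl carbon C8, C8 to the ring oxygen O1, and O1 to C6. The third is saturated: two unlabelled ring carbons, each with one hydrogen. Every ring in the cage is six-membered.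

Now what sits on the reacting atoms. C7 has no hydrogen: it bears the methyl ester group, and its other three bonds go to C8, C9 and a ring carbon that carries chlorine. C6 bears one hydrogen, and its other bonds go to O1, C5 and a ring carbon that carries a methyl group. C9 and C5 each bear one hydrogen. C8 bears the carbonyl oxygen.

Across the arrow, two bonds break, C7-C8 and C6-O1, and both belong to the lactone bridge. No bond forms between atoms that were apart. The bridge leaves as carbon dioxide, `O=[C:8]=[O:1]`, and in it O1-C8 rises to a double bond. In the ring left behind, `COC(=O)[C:7]1=[CH:9][CH:5]=[CH:6][C@@H](C)[C@@H]1Cl`, C7-C9 rises to a double bond, C5-C6 rises to a double bond, and C9-C5 drops to a single bond. That ring is a cyclohexadiene of C7, C9, C5, C6 and the two saturated carbons. The ester group stays on C7, the chlorine stays on the ring carbon next to C7, and the methyl group stays on the ring carbon next to C6.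

How far along are C7-C8 and C6-O1 at the saddle point?

How far a bond has come means the share that it has made of its change in Wiberg bond order between the path's two ends; energies are electronic, at B3LYP-D3(BJ)/def2-SVP, in the gas phase, counted from the minimum at the reactant end of the path. The barrier comes to 29.0 kcal/mol, the reaction energy to -20.9 kcal/mol. The saddle point has C7-C8 at 1.86 Å (bond order 0.52) and C6-O1 at 2.08 Å (bond order 0.32). The 246 steps of its class, computed alike, have a median of 54% for how far the two breaking bonds have come at the saddle point, and eight of ten lie between 53% and 55%; here it is 53% on the mean: this step lies at the lower edge of that span, within a point of its end. Of these steps the half with a reaction energy of -9.5 kcal/mol or under has its saddle points at a median of 54%, the other half at 54%: within a point of each other: in this class the two halves do not part; this step is of the more downhill half. Over 167 classes computed alike the classes' saddle points lie at a median of 26% in the most downhill third of the classes, by their median reaction energies (-107.9 kcal/mol to -35.0 kcal/mol), of 39% in the middle third and of 51% in the third at the uphill end (-7.8 kcal/mol to +38.4 kcal/mol); this step's class, at -9.5 kcal/mol, stands in the middle third; for related steps textbooks know this direction, the more downhill the earlier the saddle point, as the Hammond postulate. In 0 of every 100 steps of this step's class the bond that stands in C7-C8's place is further along at the saddle point than the one in C6-O1's, in 100 the other way round; in 0 the two are level or no call can be made; in this step C6-O1 is the further along. Within one point of the median of this step's class: there lie eight of ten or more of its steps, and so much a next step of the class has to allow for. With the geometries unchanged, a better level, ωB97M-V/def2-TZVP, gives this step a barrier of 36.1 kcal/mol and a reaction energy of -15.7 kcal/mol.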